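Look at the two molecules as drawn before you think about any energy. The diene `[CH2:3]=[CH:5][C:6](=[CH2:7])C1CC1` runs from C3 through C5 and C6 to C7, and a cyclopropyl ring hangs on C6, the inner carbon next to the terminus C7. The other molecule, `C=C[CH:9]=[O:4]`, carries a vinyl group on the carbonyl carbon C9, which is doubly bonded to O4. Which two atoms of it react? The carbonyl pair, C9 and O4. C7-C9 forms and C3-O4 forms, C6-C5 rises to a double bond while C3-C5, C6-C7 and C9-O4 drop to single bonds, and the ring that closes is the six-membered ring of `C=C[C@@H:9]1[CH2:7][C:6](C2CC2)=[CH:5][CH2:3][O:4]1`, with the vinyl group still attached to C9. At the transition state the reacting atoms form a ring of six atoms, and its shape is endo.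

How high would you put the barrier from the drawing alone? The forecaster reasoned that the cyclopropyl ring should push electron density toward C7. It thought that this should ease the attack on C9 somewhat. The forecaster argued that a carbonyl group should be a poorer two-atom partner than an alkene, so the barrier was expected to lie above that of an all-carbon cycloaddition. For the reaction energy, the forecaster reasoned that two pi bonds would be traded for two single bonds while conjugation would be given up in both molecules, so it expected an energy release smaller in size than in the all-carbon case.

Now you need a convention for the energies: unless something else is named, an energy here is an electronic energy at ωB97M-V/def2-TZVP on geometries from B3LYP-D3(BJ)/def2-SVP in the gas phase, and a barrier is counted from the separated molecules. For this saddle point the calculation gives a 25.3 kcal/mol barrier in electronic energy above the separated molecules at ωB97M-V/def2-TZVP//B3LYP-D3(BJ)/def2-SVP in the gas phase. The blind forecast of 25.0 kcal/mol for the barrier in electronic energy above the separated molecules at ωB97M-V/def2-TZVP//B3LYP-D3(BJ)/def2-SVP in the gas phase was 0.3 kcal/mol too low, which counts as a hit. On the product side you find a -24.9 kcal/mol reaction energy in electronic energy between the separate, relaxed molecules of the two sides at ωB97M-V/def2-TZVP//B3LYP-D3(BJ)/def2-SVP in the gas phase. As for that quantity, the blind forecast of -17.0 kcal/mol for the reaction energy in electronic energy between the separate, relaxed molecules of the two sides at ωB97M-V/def2-TZVP//B3LYP-D3(BJ)/def2-SVP in the gas phase was 7.9 kcal/mol too high.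

Is that one barrier the only number this saddle point can carry? Keep the geometries and change the level: the barrier in electronic energy above the separated molecules in the gas phase, always with the saddle point and the minima on both sides as optimised at B3LYP-D3(BJ)/def2-SVP, comes to 20.0 kcal/mol at B3LYP-D3(BJ)/def2-SVP, 27.3 kcal/mol at B3LYP/6-31G(d), 20.0 kcal/mol at PBE0-D3(BJ)/def2-TZVP, 23.5 kcal/mol at ωB97X-D/def2-SVP and 25.3 kcal/mol at ωB97M-V/def2-TZVP. Take the shifts one at a time. To begin, going from B3LYP-D3(BJ)/def2-SVP to B3LYP/6-31G(d)//B3LYP-D3(BJ)/def2-SVP, in electronic energy in the gas phase, raises the barrier, counted from the separated molecules, by 7.3 kcal/mol. Next, going from B3LYP-D3(BJ)/def2-SVP to PBE0-D3(BJ)/def2-TZVP//B3LYP-D3(BJ)/def2-SVP, in electronic energy in the gas phase, moves the barrier, counted from the separated molecules, by 0.0 kcal/mol, which counts as about the same. Then going from B3LYP-D3(BJ)/def2-SVP to ωB97X-D/def2-SVP//B3LYP-D3(BJ)/def2-SVP, in electronic energy in the gas phase, raises the barrier, counted from the separated molecules, by 3.4 kcal/mol.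

What does a surrounding medium do? For the one acetonitrile model, going from the gas phase to a conductor-like polarizable continuum model of acetonitrile at B3LYP-D3(BJ)/def2-SVP, in electronic energy, moves the barrier, counted from the separated molecules, by 0.8 kcal/mol, which counts as about the same. For the other, going from the gas phase to the SMD (solvation model based on density) continuum model of acetonitrile at B3LYP-D3(BJ)/def2-SVP, in electronic energy, moves the barrier, counted from the separated molecules, by 0.2 kcal/mol, which counts as about the same. Turning to toluene, going from the gas phase to a conductor-like polarizable continuum model of toluene at B3LYP-D3(BJ)/def2-SVP, in electronic energy, moves the barrier, counted from the separated molecules, by 0.4 kcal/mol, which counts as about the same. Finally, going from the gas phase to the SMD (solvation model based on density) continuum model of toluene at B3LYP-D3(BJ)/def2-SVP, in electronic energy, moves the barrier, counted from the separated molecules, by 0.4 kcal/mol, which counts as about the same.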